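What is there at the reactant end, with every bond still as drawn? Two molecules lie side by side. One is `Fc1ccc([C:9]#[N+:4][O-:1])cc1`, in which a fluorophenyl ring carries the carbon C9, C9 is triply bonded to the positively charged nitrogen N4, and N4 bears the negatively charged oxygen O1. The other is `C[C:8](Cl)=[CH2:7]`, an alkene whose carbon C8 holds a methyl group and a chlorine, while C7 is a plain methylene end. The product is `C[C@:8]1(Cl)[O:1][N:4]=[C:9](c2ccc(F)cc2)[CH2:7]1`, a ring of five atoms: O1, N4, C9, C7 and C8.

What has to happen for that ring to exist? Two bonds form, C9-C7 and O1-C8. Within the drawn structures, C9-N4 drops to a double bond and C7-C8 drops to a single bond. At the transition state the reacting atoms form a ring of five atoms.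

A drawing says nothing about timing or cost, and that leaves three things to be known. Do the two new bonds close as a pair or in a sequence? Where on the path does the top of the barrier stand? And how high is it?

To ask any of this, terms must be fixed. For the meaning of the quantities that describe the bonds, the bond orders are of Wiberg's kind, in the IAO basis and the charges are IAO charges. For the energies, the level is B3LYP-D3(BJ)/def2-SVP in the gas phase and the energies are given in electronic energy, unless something else is named; a barrier is counted from the complex of the two partners.

Now to the start of the stretch. The thing to look at is the gap between C9 and C7 and the gap between O1 and C8, and what energy the pair of molecules has there. In the calculation, 1% into the stretch of the path in which the bonds change, the electronic energy at B3LYP-D3(BJ)/def2-SVP in the gas phase stands at 12.2 kcal/mol above the complex of the two partners; C9-C7 is 2.54 Å long (bond order 0.06), O1-C8 is 2.68 Å long (0.04).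

The next thing to know is where the energy has its maximum. The computed path places it plainly: the transition state comes at 28% of the stretch of the path in which the bonds change. What do the two gaps look like at that place? There the atoms stand as follows: 28% into the stretch of the path in which the bonds change, the electronic energy at B3LYP-D3(BJ)/def2-SVP in the gas phase stands at 17.9 kcal/mol above the complex of the two partners; C9-C7 is 2.19 Å long (bond order 0.31), O1-C8 is 2.41 Å long (0.18).

How high is the top, then? The path's own level has a barrier of 17.9 kcal/mol in electronic energy above the complex of the two partners at B3LYP-D3(BJ)/def2-SVP in the gas phase. A sceptic asks whether a second treatment of the same geometry tells the same height; the single-point energy comes out as a barrier of 20.1 kcal/mol in electronic energy above the complex of the two partners at ωB97M-V/def2-TZVP//B3LYP-D3(BJ)/def2-SVP in the gas phase.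

A position on the path is one thing; a judgement on the bonds is another. On that count, judged by how far the bond changes have come, the transition state is early.

What about the sequence of the two closures? A useful marker for each bond is the place where it reaches the midpoint of its change. For the carbon-carbon contact, C9-C7 is half changed at 39% of the stretch of the path in which the bonds change. For the oxygen-carbon contact, O1-C8 is half changed at 59% of that stretch. The verdict of the calculation on the sequence is that along the path C9-C7 changes before O1-C8.

Does a sequence mean a resting place between the closures? As to that, the path has a single stage.

One thing remains to be inspected: the end of the stretch, where the ring atoms C9, C7, C8 and O1 are to be checked for their final distances and the energy for its final level. At that end, 100% into the stretch of the path in which the bonds change, the electronic energy at B3LYP-D3(BJ)/def2-SVP in the gas phase stands at 33.4 kcal/mol below the complex of the two partners; C9-C7 is 1.54 Å long (bond order 0.99), O1-C8 is 1.53 Å long (0.89).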